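In `COc1ccc([C:1]2=[CH:8][O:7][C:2]2(C)C)cc1>>COc1ccc([C:1]([CH:8]=[O:7])=[C:2](C)C)cc1` one bond has to be broken, O7-C2, and no bond has to be made between atoms that stand apart in the reactant. The reactant is a neutral four-membered ring of three carbon atoms and one oxygen atom, with one carbon-carbon double bond inside the ring. That double bond joins C1 to C8; O7 links C8 to C2 through two single bonds, and C2 is joined to C1 by a single bond. C8 bears one hydrogen and no other group. C2 bears two methyl groups, and C1 bears a phenyl ring with a methoxy group para to the point of attachment. O7 carries no substituent beyond its two ring neighbours. The product is an open-chain aldehyde: O7-C8 rises to a double bond, which makes C8 the aldehyde carbon, C1-C2 rises to a double bond, and C8-C1 drops to a single bond, which leaves the aldehyde group as a substituent on C1.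

We have computed 58 reactions of this reaction's class ourselves and counted them into a card (the numbers of one class's reactions, counted together); as drawn, each of them is a four-electron ring opening of a 2H-oxete; without exception they start from 2H-oxete, 3-methyl-2H-oxete, or a 2,2-dimethyl-2H-oxete with a group at position 3. Energies are electronic energies at ωB97M-V/def2-TZVP//B3LYP-D3(BJ)/def2-SVP in the gas phase; a barrier counts from the minimum at the reactant end of the path. On the card the middle eight tenths of the barriers run from 25.6 kcal/mol to 30.1 kcal/mol, around a median of 27.9 kcal/mol. Tried on its own members, each left out in turn, the median of the others misses the calculated barrier by 1.4 kcal/mol on the mean; 76% of these estimates lie within two kcal/mol. Without this reaction in the count the card's median, its estimate, is 27.9 kcal/mol. 28.5 kcal/mol is the barrier from this reaction's own calculation. Among the card's barriers this one lies inside the span that holds eight of ten. Estimate and calculation lie 0.6 kcal/mol apart, the estimate too low; on the mean the card errs by 1.4 kcal/mol, so this miss is the smaller. At the saddle point, O7-C2 measures 2.06 Å to 2.12 Å in eight of ten of the card's reactions, 2.09 Å by the card's estimate and 2.08 Å in the calculation.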